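Which groups sit on or next to the reacting atoms? The step as drawn is `Br[C:1]#[N+:7][O-:4].O=C[C:5](Br)=[CH2:8]>>O=C[C@@:5]1(Br)[C:1](Br)=[N:7][O:4][CH2:8]1`. As drawn, from left to right, this step is a 1,3-dipolar cycloaddition of a nitrile oxide to an alkene.

What does the nitrile oxide bring? In `[O-:4][N+:7]#[C:1]Br` the atoms C1, N7 and O4 stand in a chain. C1 carries a bromine atom and has a triple bond to N7. N7 bears a formal positive charge, and O4, at the end of the chain, bears a formal negative charge.

What does the alkene bring? In `[CH2:8]=[C:5](Br)C=O` the double bond joins C5 and C8. C5 carries a bromine atom and a formyl group, so both substituents stand on one alkene carbon. The carbon-oxygen double bond of the formyl group lies next to C5. C8 is a methylene end with two hydrogens and no other group.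

Which atoms are joined? The labels pair C1 with C5 and O4 with C8. Two bonds form, the new bonds C1-C5 and O4-C8. The carbon with one bromine atom on the nitrile oxide thus meets the alkene carbon with the bromine atom and the formyl group, and the oxygen end meets the methylene end.

Which bonds lose order as drawn? C1-N7 drops from a triple to a double bond, and C5-C8 drops to a single bond. No drawn bond breaks.

What is new in the product? `O=C[C@:5]1(Br)[CH2:8][O:4][N:7]=[C:1]1Br` holds a five-membered ring of C1, N7, O4, C8 and C5. C5 now bears bromine, the formyl group and its two ring bonds, four different substituents, drawn in one configuration. C1 bears bromine and its double bond to N7, C8 is a ring methylene bonded to O4, and the formal charges on N7 and O4 are gone.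

Counted from the separated molecules; in this class two molecules meet at the saddle point; all at B3LYP-D3(BJ)/def2-SVP in the gas phase, the geometries and harmonic frequencies too. The energy that vibrations keep at absolute zero, the zero-point energy, differs between starting point and saddle point: that difference is added. In electronic energy 6.0 kcal/mol, with zero-point energy 6.5 kcal/mol: this reaction's correction comes to +0.5 kcal/mol. In the 1,460 reactions counted for this class the median correction is +0.8 kcal/mol, four in five from +0.2 kcal/mol to +1.2 kcal/mol. For a further reaction of the class: its electronic barrier plus 0.8 kcal/mol, margin 0.6 kcal/mol: enough in at least four of five counted reactions. 6.0 kcal/mol plus 0.8 kcal/mol makes 6.8 kcal/mol; computed: 6.5 kcal/mol; the gap, 0.3 kcal/mol, lies inside the margin.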